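`c1ccc([C:2]#[N+:9][S-:6])cc1.N#CC[CH:3]=[CH2:1]`

The question is how the barrier for adding the nitrile sulfide `[S-:6][N+:9]#[C:2]c1ccccc1` to a terminal alkene responds when the group on C3 is varied, and which other quantity changes from member to member.

The dipole is the same in all four members. A phenyl ring sits on the nitrile carbon C2, C2 is joined to N9, and N9 is joined to the terminal sulfur S6. On the alkene, C1 is a bare methylene end and C3 carries the group that varies. For the cyanomethyl member the reaction is drawn as `c1ccc([C:2]#[N+:9][S-:6])cc1.N#CC[CH:3]=[CH2:1]>>N#CC[C@H:3]1[S:6][N:9]=[C:2](c2ccccc2)[CH2:1]1`. Two bonds form, C2-C1 and S6-C3. C1-C3 drops to a single bond, and C2-N9 is drawn triple in the dipole and double in the product. The product ring has five members, and this holds for the whole series.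

The four alkenes are `[CH2:1]=[CH:3]CC#N`, `[CH2:1]=[CH:3][Se]C`, `[CH2:1]=[CH:3]c1ncco1` and `[CH2:1]=[CH:3]SC`, which are the cyanomethyl, methylseleno, oxazol-2-yl and methylthio members. The difference lies on C3, the atom that S6 bonds to, and one atom away from C1. The members fall into two pairs by the atom bound to C3. In the methylseleno and methylthio members that atom is selenium or sulfur, and it bears a methyl group. The sulfur of the methylthio group is a separate atom from S6. In the other pair the atom bound to C3 is carbon. The oxazol-2-yl group joins C3 through the ring carbon that lies between the ring oxygen and the ring nitrogen. That ring is itself five-membered. The cyanomethyl group puts a saturated methylene next to C3, and the cyano carbon is two bonds away from C3.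

The structures alone allow a forecast. The forecaster reasoned that the ranking would turn on how each group altered the double bond. The forecaster pictured S6 as the negative end of the dipole and C2 as the electrophilic end. The forecaster reasoned that a group should help if it made C1 more nucleophilic and stabilised partial positive character at C3. The oxazol-2-yl group was expected to give the lowest barrier, since its conjugation with the alkene should narrow the gap to the dipole. Its ring should also delocalise charge at C3 in either direction. The methylseleno and methylthio groups were expected to come next, with their lone pairs raising the donor orbital of the alkene. Selenium was expected to lift that orbital further as the larger and more polarizable atom, which should put the methylseleno member just below the methylthio member. The cyanomethyl group was expected to give the highest barrier, since its saturated carbon should insulate the double bond from it.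

Now the energies. Unless something else is named, an energy here is an electronic energy at ωB97M-V/def2-TZVP on geometries from B3LYP-D3(BJ)/def2-SVP in the gas phase and a barrier is counted from the separated molecules. The next matter is how high each barrier stands. The blind forecast that the barriers would rise in the order the oxazol-2-yl member, the methylseleno member, the methylthio member and the cyanomethyl member does not hold: in rising order of the barrier in electronic energy above the separated molecules at ωB97M-V/def2-TZVP//B3LYP-D3(BJ)/def2-SVP in the gas phase: the oxazol-2-yl member, 7.2 kcal/mol, and the methylthio member, 7.6 kcal/mol, and the cyanomethyl member, 7.9 kcal/mol, about the same; the methylseleno member, 9.2 kcal/mol. The calculation gives a range of 2.0 kcal/mol between the lowest and the highest value of the barrier in electronic energy above the separated molecules at ωB97M-V/def2-TZVP//B3LYP-D3(BJ)/def2-SVP in the gas phase in the series.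

Three other quantities can be set beside these barriers, one at a time: the reaction energy, the two new contacts and the charges. The reaction energy comes up for inspection here. In rising order of the reaction energy in electronic energy between the separate, relaxed molecules of the two sides at ωB97M-V/def2-TZVP//B3LYP-D3(BJ)/def2-SVP in the gas phase: the methylthio member, -53.2 kcal/mol, and the cyanomethyl member, -53.1 kcal/mol, and the methylseleno member, -52.9 kcal/mol, about the same; the oxazol-2-yl member, -50.1 kcal/mol.

Next comes the saddle point itself. By bond order is meant the Wiberg bond order in the IAO basis, by charge the IAO charge, at B3LYP-D3(BJ)/def2-SVP. The transition state is early in all four members. The geometry of the new contacts gives a C2-C1 distance of 2.22 Å at the transition state of the cyanomethyl member and a C2-C1 distance of 2.22 Å at the transition state of the oxazol-2-yl member. Beside these stand a C2-C1 distance of 2.20 Å at the transition state of the methylseleno member and a C2-C1 distance of 2.20 Å at the transition state of the methylthio member. For the other new contact, in rising order of the length of S6-C3 at the transition state: the cyanomethyl member, 2.75 Å; the oxazol-2-yl member, 2.87 Å; the methylseleno member, 2.94 Å; the methylthio member, 2.98 Å.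

The charges remain, taken atom by atom around the forming ring. At the sulfur end, in rising order of the charge on S6 at the transition state: the methylthio member, -0.04 e, and the methylseleno member, -0.02 e, about the same; the cyanomethyl member, 0.02 e, and the oxazol-2-yl member, 0.03 e, about the same. For the alkene carbon that carries the group, in rising order of the charge on C3 at the transition state: the methylseleno member, -0.26 e; the methylthio member, -0.23 e; the oxazol-2-yl member, -0.15 e; the cyanomethyl member, -0.12 e. At the methylene end, in rising order of the charge on C1 at the transition state: the methylthio member, -0.33 e, and the cyanomethyl member, -0.32 e, and the methylseleno member, -0.32 e, about the same; the oxazol-2-yl member, -0.29 e.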